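We begin with the forecaster's first thought, and for that we need the two structures on the board. Here they are: `CO[C:1](=[CH2:4])[O:8][CH2:6][C:5]#[C:2]c1ccoc1>>CO[C:1]([CH2:4][C:2](c1ccoc1)=[C:5]=[CH2:6])=[O:8]`. Let us read the left side slowly. C1 carries a methoxy group, a double bond to the methylene end C4 and a single bond to O8. O8 is joined to the methylene C6, C6 is bonded to C5, and C5 is tied to C2 by a triple bond. C2 bears a furan ring. The six atoms C4, C1, O8, C6, C5 and C2 form one open chain. On the right, C4-C2 is a new bond and O8-C6 is lost. C1-O8 rises to a double bond, and C4-C1 drops to a single bond. C6-C5 rises to a double bond, and C5-C2 ends as the other double bond of the allene. The methoxy group stays on C1, now as part of an ester.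

The step drawn here, read from left to right, is a propargyl Claisen-type [3,3]-sigmatropic rearrangement to an allene.

The forecaster reasoned that the pi system would slide along that chain, turning the alkyne into an allene. The forecaster expected the methoxy group on C1 to feed electron density into the breaking ether bond and the developing carbonyl. It reasoned that this should favour a transition state with a stretched carbon-oxygen bond and partial negative charge on oxygen, while the forming carbon-carbon bond would still be long. The forecaster expected a somewhat dissociative transition state, with the forming C4-C2 bond the longer of the two. The forecaster argued that a new bond at a linear carbon would cost some extra energy. It thought the furan ring on C2 could lend some stabilisation through conjugation with the growing allene. It judged that the donor methoxy group would lower the barrier and that the propargyl penalty would raise it, and it expected the balance of these two to settle the height. The forecaster reasoned that the strong release of energy on making the ester carbonyl would pull the transition state toward the reactant side, which would make it early.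

Now we turn to the calculation, and we fix one convention for what comes next: unless something else is named, barriers are counted from the minimum at the reactant end of the path and given in electronic energy, in the gas phase, at ωB97M-V/def2-TZVP//B3LYP-D3(BJ)/def2-SVP. The path has a single stage. Across the whole step the calculation reports a reaction energy of -41.3 kcal/mol in electronic energy between the minima at the two ends of the path at ωB97M-V/def2-TZVP//B3LYP-D3(BJ)/def2-SVP in the gas phase. For the climb itself, we write down a barrier that comes to 23.4 kcal/mol in electronic energy above the minimum at the reactant end of the path at ωB97M-V/def2-TZVP//B3LYP-D3(BJ)/def2-SVP in the gas phase. The blind forecast of 26.0 kcal/mol for the barrier in electronic energy above the minimum at the reactant end of the path at ωB97M-V/def2-TZVP//B3LYP-D3(BJ)/def2-SVP in the gas phase was 2.6 kcal/mol too high.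

Next we look at the geometry, beginning with the new bond. It ends up as C4-C2 at 1.52 Å at the product end of the path, and the optimised saddle point has C4-C2 at 2.27 Å at the transition state. The forecast of 2.25 Å for C4-C2 was 0.02 Å too short, which counts as a hit. Then we take the ether bond, which starts as O8-C6 at 1.44 Å at the reactant end of the path and stands in the optimised saddle point as O8-C6 at 1.70 Å at the transition state. The forecast of 2.02 Å for O8-C6 was 0.32 Å too long.

We want one more measure at the saddle point. The charges are IAO charges and the bond orders are of Wiberg's kind, in the IAO basis, at B3LYP-D3(BJ)/def2-SVP. For the two bonds that form and break, we note a C4-C2 bond order of 0.30 at the transition state and an O8-C6 bond order of 0.60. The neighbours in the ring carry a C1-O8 bond order of 1.26, a C6-C5 bond order of 1.30 and a C4-C1 bond order of 1.46. Alongside these stands a C5-C2 bond order of 2.34. Now we can ask how far the bonds have come: C4-C2 has made 31% of its change in bond order, and O8-C6 has made 35% of its change in bond order. The two forming and breaking bonds have made 33% of their change in bond order on average. On the position of the saddle point along the path, the blind forecast that the transition state would be early holds: the saddle point is early.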